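The reaction as drawn is `N#Cc1cccc([C:3]#[N+:8][O-:7])c1.CCO[C:1]#[CH:5]>>CCO[c:1]1[o:7][n:8][c:3](-c2cccc(C#N)c2)[cH:5]1`. On the left, C3 bears an aryl ring with a cyano group in the meta position, and the chain from C3 runs through N8 to the terminal O7. In the other molecule, C1 bears an ethoxy group and C5 bears only a hydrogen. Two bonds form, C3-C5 and O7-C1. As drawn, the triple bond C3-N8 becomes a double bond, and so does the triple bond C5-C1. The product carries a five-membered ring. As drawn, from left to right, this step is a 1,3-dipolar cycloaddition of a nitrile oxide to an alkyne.

From the structures one would expect the ethoxy group to push electron density through the triple bond and make C5 the nucleophilic end of the alkyne. The forecaster reasoned that C3 would be the electrophilic end of the dipole, so that this pairing should ease the addition. The cyano group was expected to sharpen that electrophilicity and bring the barrier down, while conjugation of the aryl ring with the dipole should push it back up a little. The forecaster judged that turning two pi bonds into two sigma bonds and forming an aromatic ring should release a great deal of energy. Lost conjugation at the aryl and ethoxy groups was expected to trim that release only slightly, but the premise is mistaken, since both groups stay conjugated with the new ring.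

How high is the climb to the saddle point? The setting, unless another is named: electronic energy, ωB97M-V/def2-TZVP//B3LYP-D3(BJ)/def2-SVP, the gas phase, with a barrier measured from the separated molecules. The calculation gives a barrier of 13.0 kcal/mol at ωB97M-V/def2-TZVP//B3LYP-D3(BJ)/def2-SVP in the gas phase, in electronic energy, above the separated molecules. The blind forecast of 10.0 kcal/mol for the barrier in electronic energy above the separated molecules at ωB97M-V/def2-TZVP//B3LYP-D3(BJ)/def2-SVP in the gas phase was 3.0 kcal/mol too low.

The same three structures can be scored at other levels. Side by side, the barrier in electronic energy above the separated molecules in the gas phase, always with the saddle point and the minima on both sides as optimised at B3LYP-D3(BJ)/def2-SVP, comes to 6.7 kcal/mol at B3LYP-D3(BJ)/def2-SVP, 9.3 kcal/mol at B3LYP-D3(BJ)/def2-TZVP, 12.9 kcal/mol at M06-2X/6-311+G(d,p), 12.5 kcal/mol at ωB97X-D/6-311+G(d,p) and 13.0 kcal/mol at ωB97M-V/def2-TZVP. Each entry can also be read against the level of the geometry itself. Going from B3LYP-D3(BJ)/def2-SVP to B3LYP-D3(BJ)/def2-TZVP//B3LYP-D3(BJ)/def2-SVP, in electronic energy in the gas phase, raises the barrier, counted from the separated molecules, by 2.6 kcal/mol. For the next entry, going from B3LYP-D3(BJ)/def2-SVP to M06-2X/6-311+G(d,p)//B3LYP-D3(BJ)/def2-SVP, in electronic energy in the gas phase, raises the barrier, counted from the separated molecules, by 6.2 kcal/mol. The third shift is this: going from B3LYP-D3(BJ)/def2-SVP to ωB97X-D/6-311+G(d,p)//B3LYP-D3(BJ)/def2-SVP, in electronic energy in the gas phase, raises the barrier, counted from the separated molecules, by 5.8 kcal/mol.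

What remains is where the step leads. The path ends with a -90.4 kcal/mol reaction energy at ωB97M-V/def2-TZVP//B3LYP-D3(BJ)/def2-SVP in the gas phase, in electronic energy, between the minima at the two ends of the path. The step shows a -84.2 kcal/mol reaction energy at B3LYP-D3(BJ)/def2-SVP in the gas phase, in electronic energy, between the minima at the two ends of the path. Its balance also includes a -96.2 kcal/mol reaction energy at ωB97M-V/def2-TZVP//B3LYP-D3(BJ)/def2-SVP in the gas phase, in electronic energy, between the separate, relaxed molecules of the two sides. The blind forecast of -62.0 kcal/mol for the reaction energy in electronic energy between the separate, relaxed molecules of the two sides at ωB97M-V/def2-TZVP//B3LYP-D3(BJ)/def2-SVP in the gas phase was 34.2 kcal/mol too high.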